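The forecaster could see no number of the calculation; it saw the structures, the bonds that change, the level and the medium. All its reasoning had to start from the drawing. That drawing is `O=CC[N:2]1CCCC1.C=C[CH2:1][F:3]>>C=C[CH2:1][N+:2]1(CC=O)CCCC1.[F-:3]`.

As drawn, from left to right, this step is a Menshutkin reaction (an amine with an alkyl halide).

Partner A is `O=CC[N:2]1CCCC1`, which bears N2, and partner B is `C=C[CH2:1][F:3]`, which bears C1 and F3. Partner A carries a five-membered ring with a side arm that ends in an aldehyde group. N2 is the ring nitrogen. In partner B, C1 is bonded to the vinyl group and to F3. N2-C1 forms and C1-F3 breaks, and two neutral molecules give a cation and a fluoride anion.

How high should the barrier be? The forecaster reasoned that fluoride would be a poor leaving group and that its short, strong bond to C1 would push the barrier up. It reasoned that the vinyl group beside C1 should help through conjugation, and that the aldehyde arm should weaken N2 as a nucleophile. The forecaster inferred a single figure for the barrier above the complex of the two partners.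

Where on the path should the transition state stand? The forecaster argued that the carbon-fluorine bond would have to stretch considerably before fluoride accepted the charge, and that the new nitrogen-carbon bond should by then be advanced. It concluded that the transition state would be late. It guessed a length for each of N2-C1 and C1-F3 at that point.

What does the calculation give for the climb? Barriers are counted from the complex of the two partners; the geometries were optimised in that medium too; unless something else is named they are given in free energy (harmonic, 1 atm), in a conductor-like polarizable continuum model of acetonitrile, at ωB97M-V/def2-TZVP//B3LYP-D3(BJ)/ma-def2-SVP (with p functions on hydrogen). One way to look at the climb is to split it into the cost of distorting each partner and the interaction of the distorted pair. The 4.3 kcal/mol of electronic energy to distort partner A, the 30.5 kcal/mol of electronic energy to distort partner B and the electronic interaction energy of -16.5 kcal/mol between them add up to the barrier of 18.3 kcal/mol in electronic energy above the separated molecules at B3LYP-D3(BJ)/ma-def2-SVP (with p functions on hydrogen) in a conductor-like polarizable continuum model of acetonitrile. Next comes a barrier in free energy (harmonic, 1 atm) above the complex of the two partners at ωB97M-V/def2-TZVP//B3LYP-D3(BJ)/ma-def2-SVP (with p functions on hydrogen) in a conductor-like polarizable continuum model of acetonitrile that comes to 30.3 kcal/mol. The blind forecast of 27.0 kcal/mol for the barrier in free energy (harmonic, 1 atm) above the complex of the two partners at ωB97M-V/def2-TZVP//B3LYP-D3(BJ)/ma-def2-SVP (with p functions on hydrogen) in a conductor-like polarizable continuum model of acetonitrile was 3.3 kcal/mol too low. The path closes with a reaction energy in free energy (harmonic, 1 atm) between the minima at the two ends of the path at ωB97M-V/def2-TZVP//B3LYP-D3(BJ)/ma-def2-SVP (with p functions on hydrogen) in a conductor-like polarizable continuum model of acetonitrile that comes to 4.6 kcal/mol.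

What do the two changing bonds measure at the saddle point? The path runs in one stage, through a saddle point with a single imaginary frequency of 438i cm-1. The optimised structure has N2-C1 measuring 2.14 Å at the transition state. The forecast of 2.05 Å for N2-C1 was 0.09 Å too short, which counts as a hit. For the bond to fluorine, the path has C1-F3 measuring 1.43 Å at the reactant end of the path and C1-F3 measuring 1.97 Å at the transition state. The forecast of 1.95 Å for C1-F3 was 0.02 Å too short, which counts as a hit.

In which direction does the charge run between the partners, and where does it settle? By bond order is meant the Wiberg bond order in the IAO basis, by charge the IAO charge, at B3LYP-D3(BJ)/ma-def2-SVP (with p functions on hydrogen). The gap from the HOMO of partner A to the LUMO of partner B at B3LYP-D3(BJ)/ma-def2-SVP (with p functions on hydrogen), 5.3 eV, is smaller than the gap from the HOMO of partner B to the LUMO of partner A at B3LYP-D3(BJ)/ma-def2-SVP (with p functions on hydrogen), 6.5 eV. In the computed structure, partner A has given up 0.31 e of charge at the transition state, and partner B has taken up 0.31 e of charge at the transition state. The nucleophilic nitrogen shows a charge of -0.26 e on N2 at the reactant end of the path beside a charge of -0.13 e on N2 at the transition state. The departing atom shows a charge of -0.39 e on F3 at the reactant end of the path beside a charge of -0.74 e on F3 at the transition state.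

How far has each bond come on its way from one end of the path to the other? The saddle point carries N2-C1 with a bond order of 0.36 and C1-F3 with a bond order of 0.32. As a share of the whole change, N2-C1 has covered 39% of the way to its product bond order, and C1-F3 has covered 63% of the way to its product bond order. On average the two forming and breaking bonds stand at 51% of their change in bond order. The blind forecast that the transition state would be late does not hold: this is a central transition state.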